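Take the bonds to be made and broken in `C[B:8](C)[C@H:1]1[CH:4]=[CH:5][C:7](C(F)F)=[CH:3]1>>C[B:8](C)[C@@H:4]1[CH:1]=[CH:3][C:7](C(F)F)=[CH:5]1`: B8-C4 forms and B8-C1 breaks. The step drawn here, read from left to right, is a [1,5]-sigmatropic shift of a boryl group around a cyclopentadiene ring. The two sides of this step are mirror images of one molecule, which a drawing without stereo marks does not show: the step is degenerate. What is the reactant? It is a five-membered carbon ring, C1, C4, C5, C7 and C3, with double bonds at C4-C5 and C7-C3 and a single bond at C5-C7. Which ring carbon is saturated? C1: it bears a hydrogen and the boron atom B8, and B8 carries two methyl groups. Where is the substituent on the ring? C7 bears a difluoromethyl group. You will also see that C1 and C4 are direct neighbours in the ring, so B8 has to pass along one ring bond. And what is new in the product? C4 now bears B8 and a hydrogen, C1 bears its hydrogen alone, C1-C3 rises to a double bond, C5-C7 rises to a double bond, C4-C5 drops to a single bond and C7-C3 drops to a single bond. Counted from the reactant at its lowest located minimum: electronic energies, gas phase, geometries from B3LYP-D3(BJ)/def2-SVP throughout. 3.8 kcal/mol at B3LYP-D3(BJ)/def2-SVP, 5.0 kcal/mol at B3LYP-D3(BJ)/def2-TZVP: this step's barrier moves by +1.2 kcal/mol between the two. In its class 92 steps are computed alike, median move +0.8 kcal/mol; eight of ten moves range from +0.3 kcal/mol to +1.5 kcal/mol: this step lies inside that span. The barrier at B3LYP-D3(BJ)/def2-TZVP of a next step computed alike is estimated by its barrier at B3LYP-D3(BJ)/def2-SVP with the class's median added, give or take 0.7 kcal/mol: the sum lay that near in eight of ten or more of the steps counted. With nothing added this step's barrier at B3LYP-D3(BJ)/def2-SVP lies 1.2 kcal/mol from the one at B3LYP-D3(BJ)/def2-TZVP; the class's median brings it to 4.6 kcal/mol, which is 0.4 kcal/mol off: within the allowance. The 92 steps counted do not include this step.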